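Here is the drawing: `C[C@H]1N[C@H:4]1[CH2:5][CH:1]=[O:7]>>[O+:7]#[C-:1].C[C@H]1N[C:4]1=[CH2:5].[H][H]`. The forecaster thought of a concerted fragmentation of an aldehyde side chain.

I read the structures. The drawn reactant holds a three-membered ring of two carbons and a nitrogen. C4 is one of those ring carbons, and it carries H4 and the side chain. C5 is the methylene of that chain. C1 is the aldehyde carbon, with H1 and O7 on it. Three bonds break: C1-H1, C4-H4 and C5-C1. One bond forms: H4-H1. C4-C5 rises to a double bond. C1 and O7 leave as carbon monoxide. The two hydrogens leave as a molecule of hydrogen.

The forecaster reasoned that two carbon-hydrogen bonds and a carbon-carbon bond would be sacrificed at once. It thought the gains would be the bond between the hydrogens, the new alkene bond and the triple bond of carbon monoxide. The forecaster argued that those gains would appear only at the end of the path. It judged the step to be strongly uphill in the bond-breaking sense. The nitrogen lone pair next to C4 might help the developing double bond, but that help should leave the character of the step unchanged.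

The forecaster reasoned that the products would become stable only once carbon monoxide and hydrogen were nearly formed, so the saddle point should be late. It expected C1-H1 to be stretched well past its normal length. It expected H4-H1 to be short already. It expected C5-C1 to be elongated as well.

Now the calculation. The path has a single stage.

I start with the aldehyde carbon and its hydrogen. The optimised structures have C1-H1 at 1.12 Å at the reactant end of the path and C1-H1 at 1.70 Å at the transition state. The forecast of 1.55 Å for C1-H1 was 0.15 Å too short.

The carbon-carbon bond is my next stop. Here the computed path carries C5-C1 at 1.51 Å at the reactant end of the path and C5-C1 at 2.10 Å at the transition state. The forecast of 2.10 Å for C5-C1 was exactly right, which counts as a hit.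

One breaking bond remains. In the calculation it has C4-H4 at 1.10 Å at the reactant end of the path and C4-H4 at 1.61 Å at the transition state. C4-H4 at the transition state, 1.61 Å, is shorter than C1-H1, 1.70 Å. For the new bond I find H4-H1 at 0.89 Å at the transition state, then H4-H1 at 0.76 Å at the product end of the path.

Now the energy. Barriers are counted from the minimum at the reactant end of the path; unless something else is named they are given in electronic energy, in the gas phase, at ωB97M-V/def2-TZVP//B3LYP-D3(BJ)/def2-SVP. The calculation gives a barrier in electronic energy above the minimum at the reactant end of the path at ωB97M-V/def2-TZVP//B3LYP-D3(BJ)/def2-SVP in the gas phase that comes to 86.7 kcal/mol. The blind forecast of 83.0 kcal/mol for the barrier in electronic energy above the minimum at the reactant end of the path at ωB97M-V/def2-TZVP//B3LYP-D3(BJ)/def2-SVP in the gas phase was 3.7 kcal/mol too low. The step as a whole carries a 42.4 kcal/mol reaction energy in electronic energy between the minima at the two ends of the path at ωB97M-V/def2-TZVP//B3LYP-D3(BJ)/def2-SVP in the gas phase.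

That leaves the look of the saddle point. By bond order is meant the Wiberg bond order in the IAO basis, by charge the IAO charge, at B3LYP-D3(BJ)/def2-SVP. I check the two hydrogens. The computed charges give H4 with a charge of 0.12 e at the reactant end of the path and H4 with a charge of -0.02 e at the transition state. The partner hydrogen has H1 with a charge of 0.09 e at the reactant end of the path and H1 with a charge of 0.02 e at the transition state.

Then the bonds themselves. The three breaking bonds show a C1-H1 bond order of 0.26, a C4-H4 bond order of 0.29 and a C5-C1 bond order of 0.41. The new bond has an H4-H1 bond order of 0.61. The two multiple bonds show a C1-O7 bond order of 2.30 and a C4-C5 bond order of 1.45. On average the four forming and breaking bonds stand at 66% of their change in bond order. The step has a synchronicity of 0.95 at the transition state. The blind forecast that the transition state would be late holds: the saddle point is late.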